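Start with the groups on the reacting atoms in `C1C[N+:7]([O-:5])=[CH:2]C1.CN(C)C(=O)C[C:3]#[CH:4]>>CN(C)C(=O)C[C:3]1=[CH:4][O:5][N:7]2CCC[C@H:2]21`. In the first partner, C2 carries one hydrogen and lies in a five-membered ring, double-bonded to N7. N7 also carries O5, which bears the negative charge. In the second partner, C4 is the terminal alkyne carbon with its hydrogen, while C3 carries a methylene that leads to the dimethylamide group.

Which bonds must change? Two bonds form, C2-C3 and O5-C4. C2-N7 drops to a single bond, and C3-C4 drops to a double bond. The step drawn here, read from left to right, is a 1,3-dipolar cycloaddition of a nitrone to an alkyne.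

What should such a pair do? The forecaster reasoned that the methylene would keep the amide group out of conjugation with the triple bond. The forecaster expected the side chain beside C2 to push the barrier up. The forecaster thought the ring would hold the nitrone in its reactive geometry, and that this would hold the barrier down. The forecaster expected the step to release energy because two new sigma bonds and a ring double bond would replace the triple bond and the carbon-nitrogen double bond.

How high is the barrier? Unless something else is named, barriers are counted from the separated molecules and given in electronic energy, in the gas phase, at ωB97M-V/def2-TZVP//B3LYP-D3(BJ)/def2-SVP. The calculation finds a barrier of 11.6 kcal/mol in electronic energy above the separated molecules at ωB97M-V/def2-TZVP//B3LYP-D3(BJ)/def2-SVP in the gas phase. The blind forecast of 18.0 kcal/mol for the barrier in electronic energy above the separated molecules at ωB97M-V/def2-TZVP//B3LYP-D3(BJ)/def2-SVP in the gas phase proved 6.4 kcal/mol too high.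

Where does the count begin? The two partners also form a complex at the reactant end of the path, and that minimum is a second starting point. The same saddle point then stands at a barrier of 21.0 kcal/mol in electronic energy above the complex of the two partners at ωB97M-V/def2-TZVP//B3LYP-D3(BJ)/def2-SVP in the gas phase.

What does the method do to the number? Level after level on the same structures (the saddle point and the minima on both sides, from B3LYP-D3(BJ)/def2-SVP), the barrier in electronic energy above the separated molecules in the gas phase reads 5.9 kcal/mol at B3LYP-D3(BJ)/def2-SVP, 11.9 kcal/mol at B3LYP-D3(BJ)/def2-TZVP, 12.4 kcal/mol at ωB97X-D/6-311+G(d,p), 8.2 kcal/mol at ωB97X-D/def2-SVP and 11.6 kcal/mol at ωB97M-V/def2-TZVP. For a new functional on the same basis, set against B3LYP-D3(BJ)/def2-SVP, ωB97X-D/def2-SVP//B3LYP-D3(BJ)/def2-SVP raises the barrier, counted from the separated molecules, by 2.3 kcal/mol; both barriers are in electronic energy in the gas phase. For a new basis under the same functional, set against B3LYP-D3(BJ)/def2-SVP, B3LYP-D3(BJ)/def2-TZVP//B3LYP-D3(BJ)/def2-SVP raises the barrier, counted from the separated molecules, by 6.0 kcal/mol; both barriers are in electronic energy in the gas phase. For a new functional and a new basis at once, set against B3LYP-D3(BJ)/def2-SVP, ωB97X-D/6-311+G(d,p)//B3LYP-D3(BJ)/def2-SVP raises the barrier, counted from the separated molecules, by 6.5 kcal/mol; both barriers are in electronic energy in the gas phase.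

Where does the step lead? The path ends at the bicyclic product `CN(C)C(=O)CC1=CON2CCC[C@@H]12`. The step has a reaction energy that comes to -41.0 kcal/mol in electronic energy between the minima at the two ends of the path at ωB97M-V/def2-TZVP//B3LYP-D3(BJ)/def2-SVP in the gas phase. The smaller basis gives a reaction energy that comes to -38.9 kcal/mol in electronic energy between the minima at the two ends of the path at B3LYP-D3(BJ)/def2-SVP in the gas phase. The separated molecules give a reaction energy that comes to -50.4 kcal/mol in electronic energy between the separate, relaxed molecules of the two sides at ωB97M-V/def2-TZVP//B3LYP-D3(BJ)/def2-SVP in the gas phase. The blind forecast of -40.0 kcal/mol for the reaction energy in electronic energy between the separate, relaxed molecules of the two sides at ωB97M-V/def2-TZVP//B3LYP-D3(BJ)/def2-SVP in the gas phase proved 10.4 kcal/mol too high.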